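`O=S1(=O)C[C@H](O)[C@H]([OH:8])CS1.Cn1cc[n+:6]([C:1](C)=O)c1.CC(C)C(=O)[O-:7]`

How high is the barrier of the step drawn below, and how long are O8-C1 and C1-N6 at its transition state?

The drawn reaction is `O=S1(=O)C[C@H](O)[C@H]([OH:8])CS1.Cn1cc[n+:6]([C:1](C)=O)c1.CC(C)C(=O)[O-:7]>>C[C:1](=O)[O:8][C@@H]1CSS(=O)(=O)C[C@@H]1O.CC(C)C(=O)[OH:7].Cn1cc[n:6]c1`. The substrate `O=S1(=O)C[C@H](O)[C@H]([OH:8])CS1` is a six-membered ring with two adjacent sulfur atoms, and one of these sulfur atoms bears two oxo groups. Two neighbouring ring carbons each carry a hydroxyl group, and the hydroxyl group that reacts holds O8 and H8. The acetyl methylimidazolium `C[C:1](=O)[n+:6]1ccn(C)c1` has its acetyl carbon C1 bonded to the ring nitrogen N6, and that nitrogen bears the formal positive charge. The isobutyrate `CC(C)C(=O)[O-:7]` bears the formal negative charge on O7. In the products C1 is bonded to O8, the former H8 sits on O7, and N6 is a neutral ring nitrogen of the methylimidazole. So O8-C1 forms, H8-O7 forms, C1-N6 breaks and O8-H8 breaks.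

What happens here is an acyl transfer from an acyl imidazolium ion to an alcohol, with a carboxylate taking the proton.

The forecaster was shown the drawings, the changing bonds, the method and the questions, and no number. It pictured the reactants in the gas phase as a tightly bound ion pair. It reasoned that this electrostatic attraction would be partly lost at the saddle point. The forecaster argued that the carboxylate should polarise the hydroxyl group strongly. It thought that the nearby sulfonyl group should raise the acidity of that hydroxyl group slightly. The forecaster judged that the acyl carbon should be highly electrophilic and that the leaving group should be excellent. It reasoned that the overall neutralisation of charge should give a strong driving force. It expected that force to keep the barrier down, with some cost for reorganising the bound pair and for bending the acyl group toward a tetrahedral shape. The forecaster reasoned that the strong driving force should make the attack early at the forming bond, and that O8-C1 should stay long at the saddle point. It expected C1-N6 to be weak in the reactants and to stretch as C1 turns pyramidal.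

Both geometries and energies come from OrbMol v2 (a neural network potential). The potential aims to copy ωB97M-V/def2-TZVPD. Every electronic energy holds a correction from a small network taught on similar steps at the potential's target DFT level. Barriers count from the minimum at the start of the path, as gas-phase electronic energy; in that minimum the molecules lie together as a single complex.

The step comes with an energy change of -23.7 kcal/mol, between the path's two minima, the products staying together as one complex. For the climb to the transition state, the calculation finds an activation barrier of 3.7 kcal/mol. The blind forecast of 11.0 kcal/mol for the barrier lies 7.3 kcal/mol over the calculated value. Just one starting conformer and arrangement of the partners was followed.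

The Wiberg bond orders come from GFN2-xTB. Around H8 the computed structures show an O8-H8 distance of 1.02 Å at the path's start and O8-H8 at 1.32 Å at the transition state. On the side of O7 they show H8-O7 at 1.12 Å at the transition state and H8-O7 at 0.98 Å at the product end of the path. The computed saddle point has a bond order of 0.28 for O8-H8 in the transition structure beside a bond order of 0.55 for H8-O7.

Then comes the contact of O8 with the acetyl carbon. The calculation places O8-C1 at 1.38 Å at the path's end. For the same pair of atoms it has a bond order of 0.19 for O8-C1 in the transition structure and O8-C1 at 2.20 Å at the saddle. The guess of 1.80 Å for O8-C1 is 0.40 Å shorter than the calculated value.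

The bond from C1 to the ring nitrogen remains. Its computed values include a bond order of 0.85 for C1-N6. Its lengths are C1-N6 at 1.47 Å at the reactant end and C1-N6 at 1.51 Å in the transition state. The forecast of 1.62 Å for C1-N6 is 0.11 Å longer than the calculated value. Zero-point energy is not part of the electronic energies, while a hydrogen moves in this step. The drawing leaves out a hydrogen bond from a hydroxyl hydrogen that stays on its atom to O7, present at all three points. The path ends with the imidazole off the carbon, and a shallow adduct in between cannot be ruled out at the reference level.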